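Bonds to make and break, reading `CC(C)C/[CH:2]=[CH:6]/[CH2:7][Si:5](F)(F)F>>CC(C)C[C@@H:2]([CH:6]=[CH2:7])[Si:5](F)(F)F` from left to right: Si5-C2 forms, Si5-C7 breaks. As drawn, from left to right, this step is a 1,3-silyl shift of an allylsilane.

Note to self: go through the drawing atom by atom. Si5 holds three fluorines on both sides, and its fourth bond is the one that moves: to C7 on the left, to C2 on the right. C7 is a methylene carbon in the reactant and a terminal alkene carbon in the product, with its two hydrogens in place. C6 sits between the other two carbons and carries one hydrogen on both sides. C2 carries the branched chain, a methylene joined to a carbon with two methyl groups, and that chain stays untouched.

The double bond is the other thing that has to move. On the left it lies between C2 and C6 and is drawn trans; on the right it lies between C6 and C7. So C6-C2 drops to a single bond and C7-C6 rises to a double bond. Nothing else changes in the connectivity: the same atoms stand on both sides, so the two species are isomers. One new thing on the right: C2 has four different substituents, namely hydrogen, the chain, the vinyl group and the silyl group, and the drawing fixes its configuration.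

The setting, unless another is named: electronic energy, B3LYP-D3(BJ)/def2-SVP, the gas phase, with a barrier measured from the minimum at the reactant end of the path. The bond orders are of Wiberg's kind, in the IAO basis. Along the path the bonds change in one stage.

Watch the distances from Si5 to C2 and to C7: the point at 51% of the stretch of the path in which the bonds change has an electronic energy at B3LYP-D3(BJ)/def2-SVP in the gas phase of 46.0 kcal/mol above the minimum at the reactant end of the path, with 2.20 Å for Si5-C2 (bond order 0.31), 2.12 Å for Si5-C7 (0.41).

Where does the transition state lie? The transition state lies at 55% of the stretch of the path in which the bonds change.

How high does it stand? The calculation gives a 46.5 kcal/mol barrier in electronic energy above the minimum at the reactant end of the path at B3LYP-D3(BJ)/def2-SVP in the gas phase. Beside it stands a 46.7 kcal/mol barrier in electronic energy above the minimum at the reactant end of the path at ωB97M-V/def2-TZVP//B3LYP-D3(BJ)/def2-SVP in the gas phase.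

And how far have the bond changes come there? Judged by how far the bond changes have come at the transition state, 51% on average (under 40% early, over 60% late), the transition state is central; the per cent of the stretch says where it lies on the way, which is another measure.

Back to Si5, with C2 and C7 again: the point at 99% of the stretch of the path in which the bonds change has an electronic energy at B3LYP-D3(BJ)/def2-SVP in the gas phase of 23.4 kcal/mol above the minimum at the reactant end of the path, with 1.89 Å for Si5-C2 (bond order 0.77), 2.71 Å for Si5-C7 (0.07).

The path goes on beyond the point at 99% of that stretch: the energy there is still 19.3 kcal/mol above the minimum at the product end of the path. Finally there is a reaction energy that comes to 4.1 kcal/mol in electronic energy between the minima at the two ends of the path at B3LYP-D3(BJ)/def2-SVP in the gas phase.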